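`[CH:7]#[N+:9][CH2-:4].C/[CH:6]=[CH:8]\CC#N`

Two bonds to make here, C7-C6 and C4-C8, in `[CH:7]#[N+:9][CH2-:4].C/[CH:6]=[CH:8]\CC#N>>C[C@@H:6]1[CH:7]=[N:9][CH2:4][C@@H:8]1CC#N`. Nothing breaks outright, and C6-C8 drops to a single bond.

The step drawn here, read from left to right, is a 1,3-dipolar cycloaddition of a nitrile ylide to an alkene.

Reading the left side: in `[CH:7]#[N+:9][CH2-:4]`, C7 is the terminal carbon with one hydrogen, triple-bonded to N9, N9 has the formal plus charge, and C4 is the methylene end with the formal minus charge. The alkene `C/[CH:6]=[CH:8]\CC#N` has C6 and C8 joined by the double bond, each with one hydrogen, drawn cis; C6 carries the methyl group and C8 a methylene that leads on to the cyano group.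

The right side, `C[C@@H:6]1[CH:7]=[N:9][CH2:4][C@@H:8]1CC#N`, is a five-membered ring with one nitrogen. Going round it: C6, C7, N9, C4, C8, and back to C6. C7 ends up joined to C6 and C4 to C8, so the chain from the ylide and the two alkene carbons close a ring. N9 is doubly bonded to C7 and singly to C4, and the methylene C4 keeps both its hydrogens. C6 now has three carbon neighbours: the methyl carbon, C7 and C8. C8 has three as well: C6, C4 and the methylene of the side chain. The cyano group is drawn alike on both sides and stays out of the ring.

Conventions for what comes next: energies are given in electronic energy at B3LYP-D3(BJ)/def2-SVP in the gas phase and a barrier is counted from the complex of the two partners, unless something else is named. Also, bond orders are Wiberg bond orders in the IAO basis.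

Take C7-C6 and C4-C8 on the climb: at 2% of the stretch of the path in which the bonds change, the electronic energy at B3LYP-D3(BJ)/def2-SVP in the gas phase is 5.7 kcal/mol above the complex of the two partners, with C7-C6 at 2.75 Å (bond order 0.06), C4-C8 at 2.83 Å (0.05).

Where does the transition state lie? The transition state comes at 34% of the stretch of the path in which the bonds change.

How high is the barrier? The calculation gives a barrier that comes to 10.4 kcal/mol above the complex of the two partners, in electronic energy at B3LYP-D3(BJ)/def2-SVP in the gas phase. Beside it stands a barrier that comes to 12.2 kcal/mol above the complex of the two partners, in electronic energy at ωB97M-V/def2-TZVP//B3LYP-D3(BJ)/def2-SVP in the gas phase.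

And the distances C7-C6 and C4-C8 there? At 34% of the stretch of the path in which the bonds change, the electronic energy at B3LYP-D3(BJ)/def2-SVP in the gas phase is 10.4 kcal/mol above the complex of the two partners, with C7-C6 at 2.38 Å (bond order 0.25), C4-C8 at 2.49 Å (0.24).

Is this transition state early or late? Early or late is judged here by the bond orders: on average the two forming bonds have come 25% of their way at the transition state (early under 40%, late over 60%), which makes it early; the place on the way, in per cent of the stretch, is a second measure. Along the path the bonds change in one stage.

On the descent, take C7-C6 and C4-C8 again: at 96% of the stretch of the path in which the bonds change, the electronic energy at B3LYP-D3(BJ)/def2-SVP in the gas phase is 48.2 kcal/mol below the complex of the two partners, with C7-C6 at 1.66 Å (bond order 0.93), C4-C8 at 1.80 Å (0.91).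

The path goes on beyond the point at 96% of that stretch: the energy there is still 16.2 kcal/mol above the minimum at the product end of the path. The calculation finds a reaction energy that comes to -64.4 kcal/mol between the minima at the two ends of the path, in electronic energy at B3LYP-D3(BJ)/def2-SVP in the gas phase. B3LYP-D3(BJ)/def2-SVP puts this step's reaction energy too high: on the same geometries ωB97M-V/def2-TZVP gives -71.7 kcal/mol.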